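`O=[N+]([O-])c1ccc(/[C:8]([CH3:2])=[CH:4]/[CH:6]=[O:9])cc1`

A methyl group and a para-nitrophenyl group sit on C8, and an aldehyde group sits on the neighbouring carbon C4, in the reaction as drawn: `O=[N+]([O-])c1ccc(/[C:8]([CH3:2])=[CH:4]/[CH:6]=[O:9])cc1>>O=[N+]([O-])c1ccc([C:8](=[CH2:2])/[CH:4]=[CH:6]\[OH:9])cc1`. The step drawn here, read from left to right, is a [1,5] sigmatropic shift of hydrogen from a methyl group, cis to the carbonyl group, to the oxygen of an enone or enal, giving a dienol. The reactant, `[CH3:2]/[C:8](=[CH:4]\[CH:6]=[O:9])c1ccc([N+](=O)[O-])cc1`, is the enal of that description, with its carbonyl carbon C6 bearing a hydrogen and no carbon substituent, and with the hydrogen H2 on the methyl carbon C2. The product, `[CH2:2]=[C:8](/[CH:4]=[CH:6]\[OH:9])c1ccc([N+](=O)[O-])cc1`, is the dienol: C2 is a terminal methylene carbon there and O9 a hydroxyl oxygen, and the drawing places C8 and O9 cis across C4-C6. The chain C2, C8, C4, C6, O9 has H2 at one end on the reactant side and at the other end on the product side: H2-C2 breaks and H2-O9 forms. In the same step C2-C8 rises to a double bond and C4-C6 rises to a double bond, while C8-C4 drops to a single bond and C6-O9 drops to a single bond.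

The class is one in which one molecule becomes another; a reaction energy here is the product side's energy less the reactant side's, taken between the reactant and the product, each at its lowest located minimum; everything here is at B3LYP-D3(BJ)/def2-SVP in the gas phase, the geometries and harmonic frequencies too. For this step the calculation gives a reaction energy of 8.8 kcal/mol in electronic energy and of 9.4 kcal/mol with zero-point energy: its correction is +0.6 kcal/mol. Every vibration keeps some energy even at absolute zero, its zero-point energy; the number of molecules stays the same, so no free motion is traded for vibration: the correction comes from vibrations that have grown stiffer or softer. Leaving the class aside and counting all 14,077 computed steps in which one molecule becomes another, none larger than 26 non-hydrogen atoms, the median of the corrections is 0.0 kcal/mol and four in five fall between -0.9 kcal/mol and +1.8 kcal/mol; for a step whose class is not counted, that gives: the electronic reaction energy as it stands, margin 1.8 kcal/mol. Within the class, over 153 counted steps, the correction has its median at +0.8 kcal/mol; +0.5 kcal/mol to +1.0 kcal/mol holds four of five; the step told here stands inside that range. The reaction energy with zero-point energy of a further step of this class is estimated by its electronic reaction energy plus 0.8 kcal/mol, the margin being 0.3 kcal/mol, that range's farthest reach from its median; both margins are on the correction between the two kinds of energy, neither on the level's own error. This step by the coarser rule: 8.8 kcal/mol unchanged, against 9.4 kcal/mol from the calculation, a gap of 0.6 kcal/mol, inside that rule's margin of 1.8 kcal/mol. With the class known, 8.8 kcal/mol plus 0.8 kcal/mol comes to 9.6 kcal/mol, which leaves 0.2 kcal/mol to the computed 9.4 kcal/mol, inside the class's margin of 0.3 kcal/mol; on this step the class's rule is the closer of the two.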